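`C/[N+:7]([CH2-:1])=[CH:6]/C.CO[C:4]#[C:2]C`

Five atoms make up the ring in which the bonds change: C1, N7 and C6 from one molecule, C4 and C2 from the other. A careful reader checks that claim against the drawing, atom by atom: `C/[N+:7]([CH2-:1])=[CH:6]/C.CO[C:4]#[C:2]C>>CO[C:4]1=[C:2](C)[CH2:1][N:7](C)[C@H:6]1C`. As drawn, from left to right, this step is a 1,3-dipolar cycloaddition of an azomethine ylide to an alkyne.

Start on the left side. C1 is a methylene end with a formal negative charge, bonded to N7. N7 carries the formal positive charge and a methyl group, and it is double-bonded to C6. C6 bears one hydrogen and a methyl group. In the second molecule, C4 and C2 are joined by a triple bond; C4 carries the methoxy group and C2 a methyl group.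

Now the right side. C6-C4 is a new bond and C1-C2 is a new bond, so the five atoms close into a ring with N7 in it. C6-N7 drops to a single bond. C4-C2 is drawn as a double bond in the ring, with the methoxy group still on C4 and the methyl group still on C2. N7 carries three single bonds, to C1, to C6 and to its methyl group, and the formal charges are gone.

The drawings end here, and a sceptic asks what each number stands for. What follows is electronic energy at B3LYP-D3(BJ)/def2-SVP in the gas phase, with each barrier counted from the complex of the two partners, wherever nothing else is named. The bond orders are of Wiberg's kind, in the IAO basis.

How high is the barrier on this path? In the calculation, the climb comes out as a barrier of 7.3 kcal/mol at B3LYP-D3(BJ)/def2-SVP in the gas phase, in electronic energy, above the complex of the two partners. Beside it stands a barrier of 7.9 kcal/mol at ωB97M-V/def2-TZVP//B3LYP-D3(BJ)/def2-SVP in the gas phase, in electronic energy, above the complex of the two partners.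

Where does the transition state lie? 26% of the stretch of the path in which the bonds change lies before the transition state. How far have the two forming bonds come at that point? Early or late is judged here by the bond orders: on average the two forming bonds have come 19% of their way at the transition state (early under 40%, late over 60%), which makes it early; the place on the way, in per cent of the stretch, is a second measure. Along the path the bonds change in one stage.

Take C6 and C4, then C1 and C2, further along the path: how long are those two contacts there? 51% into the stretch of the path in which the bonds change, the electronic energy at B3LYP-D3(BJ)/def2-SVP in the gas phase stands at 1.2 kcal/mol below the complex of the two partners; C6-C4 is 2.01 Å long (bond order 0.56), C1-C2 is 2.41 Å long (0.46).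

And what do the same four atoms show close to the end of the stretch? 98% into that stretch the energy stands at -61.6 kcal/mol; C6-C4 is 1.56 Å long (bond order 0.94), C1-C2 is 1.68 Å long (0.93).

The path goes on beyond the point at 98% of that stretch: the energy there is still 21.3 kcal/mol above the minimum at the product end of the path. The calculation finds a reaction energy of -82.9 kcal/mol at B3LYP-D3(BJ)/def2-SVP in the gas phase, in electronic energy, between the minima at the two ends of the path.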